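`C1CC1[C:1]#[N+:4][O-:2].[CH2:7]=[S:5]`

Putting a methoxymethyl group in place of one hydrogen on C7 is the single change between these two reactions: what does it do to the barrier and to the transition state? The hydrogen member is drawn as `C1CC1[C:1]#[N+:4][O-:2].[CH2:7]=[S:5]>>C1CC1[C:1]1=[N:4][O:2][CH2:7][S:5]1`. In the methoxymethyl member, `C1CC1[C:1]#[N+:4][O-:2]` stays and the partner is `COC[CH:7]=[S:5]`.

In both members C1 bonds to S5 and O2 bonds to C7, so two bonds form and C1, N4, O2, C7 and S5 close a five-membered ring. S5-C7 drops to a single bond and C1-N4 drops from a triple to a double bond in the same step. The group sits directly on C7, an atom that gains a bond, and S5, the neighbour of C7, gains the other new bond. Three questions are open. Does the barrier change with the group in place? How long is the new bond at C7 in each member, and does the bond at S5 respond? What charge sits on C7 and on its partner O2?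

The barrier comes first. Here energies are given in electronic energy at ωB97M-V/def2-TZVP//B3LYP-D3(BJ)/def2-SVP in the gas phase and a barrier is counted from the separated molecules, unless something else is named. In the calculation, from the hydrogen member to the methoxymethyl member the barrier in electronic energy above the separated molecules at ωB97M-V/def2-TZVP//B3LYP-D3(BJ)/def2-SVP in the gas phase goes up by 1.1 kcal/mol, from -0.3 kcal/mol to 0.8 kcal/mol.

Now the transition states, where charges are IAO charges and bond orders are Wiberg bond orders in the IAO basis, at B3LYP-D3(BJ)/def2-SVP. The bond to ask about at once is O2-C7, on the carbon that carries the group. O2-C7 at the transition state of the hydrogen member, 2.21 Å, is shorter than that bond at the transition state of the methoxymethyl member, 2.25 Å. The other new bond, C1-S5, starts from S5, one atom away from that carbon. What of this bond and of C1 at its end? The two members are about the same in the C1-S5 distance and the charge on C1, all at the transition state.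

How evenly do the two new bonds develop within each member? O2-C7 and C1-S5 are about equally far along at the transition state of the hydrogen member, and at the transition state of the methoxymethyl member, O2-C7 and C1-S5 are about equally far along. As for the position on the path, the transition state is early in both members.

The charges at the two ends of O2-C7 remain. The charge on C7 at the transition state of the hydrogen member, -0.31 e, is more negative than that at the transition state of the methoxymethyl member, -0.17 e. On the oxygen end, the charge on O2 at the transition state of the methoxymethyl member, -0.33 e, is more negative than that at the transition state of the hydrogen member, -0.30 e.

Where does the step end? The hydrogen member gives `C1ON=C(C2CC2)S1` and the methoxymethyl member gives `COC[C@@H]1ON=C(C2CC2)S1`, each a five-membered ring. For these two ends, the reaction energy in electronic energy between the separate, relaxed molecules of the two sides at ωB97M-V/def2-TZVP//B3LYP-D3(BJ)/def2-SVP in the gas phase for the hydrogen member, -51.2 kcal/mol, and that for the methoxymethyl member, -51.0 kcal/mol, are about the same.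

Last, the barrier once more, at the geometry's own level: the barrier in electronic energy above the separated molecules at B3LYP-D3(BJ)/def2-SVP in the gas phase for the hydrogen member, -4.0 kcal/mol, and that for the methoxymethyl member, -3.3 kcal/mol, are about the same.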